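`CC[C@@H:3](CC#N)[C:5](=O)[CH:6]=[N+:1]=[N-:8]>>CC[C@@H:3](CC#N)[CH:6]=[C:5]=O.[N:1]#[N:8]`

`CC[C@@H:3](Cc1ccccc1)[C:5](=O)[CH:6]=[N+:1]=[N-:8]>>CC[C@@H:3](Cc1ccccc1)[CH:6]=[C:5]=O.[N:1]#[N:8]`

As drawn, from left to right, either reaction is a Wolff rearrangement.

What stays the same in the cyanomethyl member and the benzyl member is the reacting core, and this case is best read from that core outward. Each starting molecule is a diazo ketone. Its carbonyl carbon C5 carries the carbonyl oxygen and stands between two carbons, C3 on one side and the diazo carbon C6 on the other. C6 bears one hydrogen and is bonded to N1, the nitrogen drawn with the positive formal charge, while the terminal N8 is drawn with the negative one. C3 is a stereocentre, and it carries a hydrogen and an ethyl group in both members.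

The bond changes as drawn are common to the two reactions. C3-C6 forms, C3-C5 breaks and C6-N1 breaks. C5-C6 rises to a double bond, and N1-N8 rises to a triple bond.

The one group that differs stands on C3: a cyanomethyl group in the cyanomethyl member, a benzyl group in the benzyl member. C3 exchanges C5 for C6 as a bonding partner, so the changed group sits directly on an atom that gains one bond and loses another. None of the group's own bonds is drawn to change.

Each reaction gives two products: a ketene, with C5 as its central carbon, and dinitrogen.

Either member's barrier starts from the reactant at its lowest located minimum; at 1.0 kcal/mol or less a gap counts as too close to call; the energies at both levels rest on the geometries optimised at B3LYP-D3(BJ)/def2-SVP; electronic energy and the gas phase hold for every barrier here.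

At B3LYP-D3(BJ)/def2-SVP one finds a barrier of 48.3 kcal/mol for the cyanomethyl member and of 50.1 kcal/mol for the benzyl member; between the two lies a gap of 1.8 kcal/mol, the cyanomethyl member being the lower.

At B3LYP-D3(BJ)/def2-TZVP, the cyanomethyl member has a barrier of 42.8 kcal/mol and the benzyl member one of 45.2 kcal/mol; between the two lies a gap of 2.4 kcal/mol, the cyanomethyl member being the lower.

Between B3LYP-D3(BJ)/def2-SVP and B3LYP-D3(BJ)/def2-TZVP the two barriers move by -5.5 kcal/mol (the cyanomethyl member) and -4.9 kcal/mol (the benzyl member); the gap between the two, counted as the benzyl member's barrier less the cyanomethyl member's, changes from +1.8 kcal/mol to +2.4 kcal/mol, by 0.6 kcal/mol.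

Across 135 counted pairs of 108 reactions in this class, barriers move by 5.9 kcal/mol in the median, gaps by 0.6 kcal/mol, each taken without its sign; in eight of ten pairs the gap moves by 1.1 kcal/mol at most; 64 of the pairs have a gap that is called at B3LYP-D3(BJ)/def2-SVP: at B3LYP-D3(BJ)/def2-TZVP the order is kept in 52 of these, turned round in none and too close to call in 12; this pair is among those counted.

For a further pair of this class, carry the gap over from B3LYP-D3(BJ)/def2-SVP to B3LYP-D3(BJ)/def2-TZVP unchanged and allow 1.1 kcal/mol, which covers eight cases of ten; a single barrier is another matter: its median move, 5.9 kcal/mol, is at least twice the gap's, 0.6 kcal/mol; how true either level is lies outside these numbers.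

Worked on this pair: a move of 0.6 kcal/mol, within the 1.1 kcal/mol that eight of ten keep; the order of the two holds, with the cyanomethyl member the lower at B3LYP-D3(BJ)/def2-SVP as at B3LYP-D3(BJ)/def2-TZVP.

How often such an estimate holds was counted on some computed cases of the class; for further cases it may hold less often.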